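`CO[C:9]1=[C:2](OC)[C@@H:1](C)[C:4]1=O`

C4-C1 breaks in this step. C4-C9 rises to a double bond. C2-C1 rises to a double bond. C9-C2 drops to a single bond. No bond forms between atoms that are unconnected in the reactant, and one molecule gives one molecule of the same composition: `CO[C:9]1=[C:2](OC)[C@@H:1](C)[C:4]1=O>>CO[C:9](/[C:2](OC)=[CH:1]\C)=[C:4]=O`.

The reactant, `CO[C:9]1=[C:2](OC)[C@@H:1](C)[C:4]1=O`, contains a four-membered ring made of carbon atoms alone. Within that ring, C9 and C2 are joined by the drawn double bond, and each of these atoms carries a methoxy group through its oxygen. C4 is the carbonyl carbon, with its oxygen outside the ring, and its ring neighbours are C9 and C1. C1 is the stereogenic ring atom. It carries a hydrogen and a methyl group, and its ring neighbours are C2 and C4. The substituents around the reacting atoms are therefore these: the methyl group and the hydrogen stand on C1, a methoxy group stands on its neighbour C2, and the other methoxy group stands on C9, the neighbour of C4.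

The product, `CO[C:9](/[C:2](OC)=[CH:1]\C)=[C:4]=O`, has no ring. It is an open chain running C4, C9, C2, C1 and on into the methyl group. C4 stands at one end of this chain, doubly bonded both to its oxygen and to C9, which makes a cumulated unit. C9 keeps its methoxy group and C2 keeps its own. C1 keeps its hydrogen and its methyl group, and it is no longer a stereogenic atom. The stereochemistry now lies in the new double bond: as drawn, the methyl group on C1 and the methoxy group on C2 stand on opposite sides of it.

This reaction's class has a card, which rests on 42 reactions of our own computing; each is, as drawn, an electrocyclic ring opening of a cyclobutenone to a vinylketene, and has a path that joins its two ends; all of them are computed here along the path that forms the new stereogenic double bond in the (E) form, and have an alkyl group as their varied group. Energies are electronic energies at ωB97M-V/def2-TZVP//B3LYP-D3(BJ)/def2-SVP in the gas phase; a barrier counts from the minimum at the reactant end of the path. On the card the middle eight tenths of the barriers run from 25.0 kcal/mol to 33.3 kcal/mol, around a median of 29.1 kcal/mol. Tried on its own members, each left out in turn, the median of the others misses the calculated barrier by 2.5 kcal/mol on the mean; 48% of these estimates lie within two kcal/mol. Left out in its turn, this reaction is given 29.1 kcal/mol. Its calculated barrier is 33.9 kcal/mol. Among the card's barriers this one lies over the upper end of the span that holds eight of ten. The estimate is 4.8 kcal/mol too low; this miss is larger than the card's mean error, 2.5 kcal/mol. At the saddle point, for C4-C1 eight of ten of the card's reactions have 2.09 Å to 2.19 Å, the card estimates 2.11 Å, and the calculation gives 2.25 Å. By how far its bonds have changed, this is a late transition state.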